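`Fc1cc(F)cc([C:2]2=[CH:1][C@@H:5]3O[C@H:9]2[CH:7]=[CH:4]3)c1>>Fc1cc(F)cc([C:2]#[CH:1])c1.o1[cH:5][cH:4][cH:7][cH:9]1`

`O=[N+]([O-])[C:2]1=[CH:1][C@H:5]2O[C@@H:9]1[CH:7]=[CH:4]2>>O=[N+]([O-])[C:2]#[CH:1].o1[cH:5][cH:4][cH:7][cH:9]1`

The two reactions drawn here belong to one class: read from left to right, each is a retro-Diels-Alder loss of an alkyne from a 7-oxanorbornadiene to a furan.

In the 3,5-difluorophenyl member and the nitro member alike, the reactant has the same bicyclic core and the same atoms react. Each reactant is a six-membered carbon ring spanned by one bridging oxygen atom. C5 and C9 are the bridgeheads: each is bonded to that oxygen and carries one hydrogen. Two two-carbon links run between them: C1 and C2, joined by a double bond, and C4 and C7, also joined by a double bond. C1 is bonded to C5, and C2 is bonded to C9.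

Two bonds break, C5-C1 and C9-C2, and no new bond joins atoms that were apart. C2-C1 goes from a double bond to a triple bond. C5-C4 and C7-C9 each rise to a double bond, and C4-C7 drops to a single bond. The oxygen keeps its bonds to C5 and C9.

The one group that is changed stands on C2, an atom that loses a bond. In the 3,5-difluorophenyl member, C2 carries a benzene ring through one ring carbon, with fluorine on both positions meta to that carbon. In the nitro member, C2 carries a nitro group through its nitrogen, which bears a formal positive charge, while one of the group's two oxygens bears a formal negative charge. C1 carries a hydrogen in both.

One product is furan in both cases, a five-membered ring with one oxygen atom. The other is a terminal alkyne built from C1 and C2, with the changed group still on C2.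

Both kinds of energy rest on the geometries computed at B3LYP-D3(BJ)/def2-SVP, and the harmonic frequencies are computed there too; every barrier below is computed at B3LYP-D3(BJ)/def2-SVP in the gas phase; for either member a barrier is the height above the reactant at its lowest located minimum; at 1.0 kcal/mol or less a gap counts as too close to call; for the free energies every molecule counts as an ideal gas at 1 atm and 298.15 K.

For the 3,5-difluorophenyl member the barrier in electronic energy is 35.0 kcal/mol, for the nitro member it is 40.6 kcal/mol; the 3,5-difluorophenyl member's is the lower by 5.6 kcal/mol.

In free energy the calculation gives 30.9 kcal/mol for the 3,5-difluorophenyl member and 36.4 kcal/mol for the nitro member: the two lie 5.5 kcal/mol apart, and the 3,5-difluorophenyl member has the lower barrier.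

Going from electronic energy to free energy, the barrier of the 3,5-difluorophenyl member moves by -4.1 kcal/mol, that of the nitro member by -4.2 kcal/mol; with its sign, as the nitro member's barrier less the 3,5-difluorophenyl member's, the gap reads +5.6 kcal/mol and then +5.5 kcal/mol: a move of 0.1 kcal/mol.

For the 202 pairs counted in this class, which 157 reactions make up, barriers move by 3.7 kcal/mol in the median, gaps by 0.2 kcal/mol, each taken without its sign; in eight of ten pairs the gap moves by 0.5 kcal/mol at most; the order that is called in electronic energy, in 95 pairs, stands in free energy in 82, is turned round in none and is too close to call in 13; this pair is among those counted.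

With a further pair of the class in view, the gap in electronic energy stands for the gap in free energy, give or take 0.5 kcal/mol in eight cases of ten; against a gap's 0.2 kcal/mol, a barrier's own median move is 3.7 kcal/mol: twice as much or more; these numbers are on the change of the kind of energy alone, not on how true the harmonic treatment is.

This pair's own move of the gap, 0.1 kcal/mol, lies within the 0.5 kcal/mol that covers eight cases of ten; the order of the two holds, with the 3,5-difluorophenyl member the lower in electronic energy as in free energy.

How often such an estimate holds was counted on some computed cases of the class; for further cases it may hold less often.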